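`C=C(C)N[C:4](O)=[O:1].[H][H]`

The bonds in play are C4-Ha and O1-Hb, which form, and Hb-Ha, which breaks, in `C=C(C)N[C:4](O)=[O:1].[H][H]>>C=C(C)N[CH:4](O)[OH:1]`. The steps of its class are taken from two public data sets and computed anew: those in which the same pattern of bonds between the same elements forms, breaks and changes in order.

Notes on the left side. One partner is a carbamic acid. C4 is its carbonyl carbon: double-bonded to O1, single-bonded to a hydroxyl oxygen, and single-bonded to the nitrogen. That nitrogen also bears one hydrogen and an isopropenyl group, whose attached carbon holds a methyl group and is double-bonded to a methylene carbon. O1 has one neighbour, C4, and C4 has three. The other partner is plain dihydrogen: Ha and Hb, joined by the single bond Hb-Ha, with nothing else on either atom. Both partners are drawn neutral, and the atom count is simple: every atom of both partners ends up in the one product.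

Now the change. This is an addition across the C4-O1 double bond, with the two hydrogens of one molecule going to the two atoms of one carbonyl group. Ha goes to C4 and Hb goes to O1, in the same step, and C4-O1 drops to a single bond. The isopropenyl group, the hydrogen on nitrogen and the existing hydroxyl group are drawn the same on both sides, so the carbon-carbon double bond stays a spectator as drawn.

What is new in the product: C4 now bears Ha, the nitrogen and two hydroxyl groups, and O1 is one of those hydroxyl oxygens, carrying Hb. At the saddle point the reacting atoms C4, O1, Hb and Ha form a ring of four atoms.

Electronic energies in the gas phase, barriers from the separated molecules; both levels on geometries from B3LYP-D3(BJ)/def2-SVP. Between B3LYP/def2-SVP and B3LYP-D3(BJ)/def2-SVP this step's barrier moves by -2.1 kcal/mol: from 70.8 kcal/mol to 68.7 kcal/mol. Its class, 44 steps computed alike, has a median of -2.2 kcal/mol for that change, with eight of ten from -2.7 kcal/mol to -1.7 kcal/mol: this step lies inside that span. The barrier at B3LYP/def2-SVP with the class's median added came within 0.5 kcal/mol of the barrier at B3LYP-D3(BJ)/def2-SVP in eight of ten or more of these steps: allow for as much on a next step of the class. On this step itself 70.8 kcal/mol with the median added gives 68.6 kcal/mol, 0.1 kcal/mol from the 68.7 kcal/mol at B3LYP-D3(BJ)/def2-SVP: within that allowance; taken as it is, the barrier at B3LYP/def2-SVP misses that at B3LYP-D3(BJ)/def2-SVP by 2.1 kcal/mol; this step is one of the 44 steps counted.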